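Which bonds have to be made and broken in `C[Si](C)(C)C[C@H:2]1[CH:1]=[CH:9][C:7]1=O>>C[Si](C)(C)C/[CH:2]=[CH:1]/[CH:9]=[C:7]=O`? C7-C2 breaks, and no pair of separate atoms has to be joined. Look at the left side of the arrow: C2, C1, C9 and C7 make up a four-membered ring, with the carbonyl oxygen on C7 and the trimethylsilylmethyl group on C2. On the right you have an open chain: C1-C2 rises to a double bond, C9-C1 drops to a single bond and C7-C9 rises to a double bond. The step drawn here, read from left to right, is an electrocyclic ring opening of a cyclobutenone to a vinylketene.

You are studying one saddle point here. It was optimised, with the minima on both sides, at B3LYP-D3(BJ)/def2-SVP, and every other level you meet today is a single point on those structures. So what do you want to know? How high is the barrier at each level, what is the reaction energy at each level, and how far apart do the barriers lie? One convention before the numbers: barriers are counted from the reactant at its lowest located minimum; unless something else is named they are given in electronic energy, in the gas phase, at B3LYP-D3(BJ)/def2-SVP.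

Start where the structures were made: the calculation gives a 23.0 kcal/mol barrier above the reactant at its lowest located minimum, in electronic energy at B3LYP-D3(BJ)/def2-SVP in the gas phase. For the step from end to end, you have a -6.0 kcal/mol reaction energy between the reactant and the product, each at its lowest located minimum, in electronic energy at B3LYP-D3(BJ)/def2-SVP in the gas phase.

What happens if you take the dispersion term away? That single point comes out with a 23.3 kcal/mol barrier above the reactant at its lowest located minimum, in electronic energy at B3LYP/def2-SVP//B3LYP-D3(BJ)/def2-SVP in the gas phase. Its figure for the step from end to end is a -7.5 kcal/mol reaction energy between the reactant and the product, each at its lowest located minimum, in electronic energy at B3LYP/def2-SVP//B3LYP-D3(BJ)/def2-SVP in the gas phase. And the term itself? At B3LYP-D3(BJ)/def2-SVP, in electronic energy, the D3(BJ) dispersion term moves the barrier, counted from the reactant at its lowest located minimum, by 0.3 kcal/mol, which counts as about the same.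

Now change both the name of the method and the basis set. This single point yields a 25.5 kcal/mol barrier above the reactant at its lowest located minimum, in electronic energy at M06-2X/6-311+G(d,p)//B3LYP-D3(BJ)/def2-SVP in the gas phase. What about the two ends of the step? There you read a -5.2 kcal/mol reaction energy between the reactant and the product, each at its lowest located minimum, in electronic energy at M06-2X/6-311+G(d,p)//B3LYP-D3(BJ)/def2-SVP in the gas phase. Set that barrier beside your starting value: with B3LYP-D3(BJ)/def2-SVP as the reference, M06-2X/6-311+G(d,p)//B3LYP-D3(BJ)/def2-SVP gives a barrier, counted from the reactant at its lowest located minimum, that is 2.5 kcal/mol higher, in electronic energy in the gas phase.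

Next come two single points that share a functional and differ in basis set. The one using the basis set of the geometry yields a 25.3 kcal/mol barrier above the reactant at its lowest located minimum, in electronic energy at PBE0-D3(BJ)/def2-SVP//B3LYP-D3(BJ)/def2-SVP in the gas phase. Its two ends are separated by a -1.8 kcal/mol reaction energy between the reactant and the product, each at its lowest located minimum, in electronic energy at PBE0-D3(BJ)/def2-SVP//B3LYP-D3(BJ)/def2-SVP in the gas phase. How does that barrier stand against your reference? With B3LYP-D3(BJ)/def2-SVP as the reference, PBE0-D3(BJ)/def2-SVP//B3LYP-D3(BJ)/def2-SVP gives a barrier, counted from the reactant at its lowest located minimum, that is 2.3 kcal/mol higher, in electronic energy in the gas phase.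

Now its partner with the other basis set, which yields a 23.8 kcal/mol barrier above the reactant at its lowest located minimum, in electronic energy at PBE0-D3(BJ)/def2-TZVP//B3LYP-D3(BJ)/def2-SVP in the gas phase. For the two ends you now have a -4.5 kcal/mol reaction energy between the reactant and the product, each at its lowest located minimum, in electronic energy at PBE0-D3(BJ)/def2-TZVP//B3LYP-D3(BJ)/def2-SVP in the gas phase. And the shift? With B3LYP-D3(BJ)/def2-SVP as the reference, PBE0-D3(BJ)/def2-TZVP//B3LYP-D3(BJ)/def2-SVP moves the barrier, counted from the reactant at its lowest located minimum, by no more than 0.8 kcal/mol, which counts as about the same, in electronic energy in the gas phase.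

One functional remains, again on the basis set of the geometry. Its single point yields a 27.8 kcal/mol barrier above the reactant at its lowest located minimum, in electronic energy at ωB97X-D/def2-SVP//B3LYP-D3(BJ)/def2-SVP in the gas phase. Between the two ends it places a -1.3 kcal/mol reaction energy between the reactant and the product, each at its lowest located minimum, in electronic energy at ωB97X-D/def2-SVP//B3LYP-D3(BJ)/def2-SVP in the gas phase. Last question, then: where does this barrier stand against your reference? With B3LYP-D3(BJ)/def2-SVP as the reference, ωB97X-D/def2-SVP//B3LYP-D3(BJ)/def2-SVP gives a barrier, counted from the reactant at its lowest located minimum, that is 4.8 kcal/mol higher, in electronic energy in the gas phase.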